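How far along its path does the saddle point of the step `COC(=O)[C:3]1=[C:8](COC(C)=O)[O:7][C:10](=[O:6])[C:9]1=[O:5]>>COC(=O)[C:3]([C:8](COC(C)=O)=[O:7])=[C:9]=[O:5].[C-:10]#[O+:6]` lie, and where does that stand among the steps of its class?

Two bonds have to break, O7-C10 and C10-C9, and no pair of atoms that stands apart in the reactant becomes bonded. The step drawn here, read from left to right, is a loss of carbon monoxide from a furan-2,3-dione to an alpha-oxoketene.

The reactant `COC(=O)[C:3]1=[C:8](COC(C)=O)[O:7][C:10](=[O:6])[C:9]1=[O:5]` is a ring of five atoms: C3, C8, O7, C10 and C9. Read around the ring from C3: a double bond joins C3 to C8, C8 is bonded to the ring oxygen O7, O7 is bonded to C10, C10 is bonded to C9, and C9 closes the ring back to C3. C10 and C9 are both carbonyl carbons standing side by side, C10 with O6 and C9 with O5. Neither of them carries a substituent, and O7 has only its two ring neighbours.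

The groups stand on the other two ring atoms. C3 carries a methyl ester group through the ester's carbonyl carbon, and C3 is also the neighbour of the carbonyl carbon C9. C8 carries a methylene group, and that methylene bears the oxygen of an acetate ester. Both side chains stay as drawn on C3 and C8 in the product.

The products are `COC(=O)[C:3](=[C:9]=[O:5])[C:8](=[O:7])COC(C)=O` and `[C-:10]#[O+:6]`, so one molecule becomes two. When O7-C10 and C10-C9 break, C10 leaves the ring with O6 still on it, and the ring is gone. C10-O6 rises to a triple bond, and the small product is carbon monoxide, drawn with a formal negative charge on C10 and a formal positive charge on O6. O7 now has C8 as its only partner, and O7-C8 rises to a double bond, which makes C8 a ketone carbon bearing the methylene side chain. C3-C8 drops to a single bond. C9-C3 rises to a double bond, and C9 keeps O5, so C3, C9 and O5 form the ketene unit of the open chain. C3 then carries the ester group, the ketone carbon C8 and the ketene carbon C9.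

Counted from the minimum at the reactant end of the path, the energies are electronic, at B3LYP-D3(BJ)/def2-SVP in the gas phase; how far a bond has come is measured by the share made of its change in Wiberg bond order from end to end of the path. 25.1 kcal/mol up to the saddle point, +12.9 kcal/mol from end to end of the path. At the saddle point O7-C10 measures 2.09 Å (bond order 0.23) and C10-C9 measures 2.11 Å (bond order 0.34). There the two breaking bonds have come 69% of their way on the mean; in its class, 158 steps computed alike, the median is 69% and eight of ten lie between 65% and 74%: this step lies inside that span. Up to a reaction energy of +18.8 kcal/mol, their median, these steps make up the less uphill half, with saddle points at a median of 67%; the other half at 72%: in this class the bonds have come less far at the saddle points of the less uphill steps; this step is of the less uphill half. Its class beside two others computed alike, in the order of their median reaction energies; each gives that median and the median of how far the bonds have come at the saddle points: 166 steps of the kind a 1,3-dipolar cycloaddition of a nitrile ylide to an alkene: -61.9 kcal/mol, 23%; 37 steps of the kind a transfer of two hydrogens from formic acid to an imine, drawn as one step: -17.3 kcal/mol, 50%; this step's own class, 158 steps: +18.8 kcal/mol, 69%. Of every 100 steps of this step's class 78 have the bond in O7-C10's place further along at the saddle point, 0 the one in C10-C9's place, and in 22 the two are level or no call can be made; in this step O7-C10 is the further along. Within 5 points of the median of this step's class: there lie eight of ten or more of its steps, and so much a next step of the class has to allow for; less far the less uphill that next step is. At the more reliable ωB97M-V/def2-TZVP the median reaction energy for the 1,3-dipolar cycloaddition of a nitrile ylide to an alkene would be about -70 kcal/mol in place of -61.9 kcal/mol.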